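`CC(C)[C:2]([C:3]1=[C:6]([CH3:5])CCC1)=[O:9]>>CC(C)/[C:2](=[C:3]1\CCC[C:6]1=[CH2:5])[OH:9]`

`Fc1cccc([C:2]([C:3]2=[C:6]([CH3:5])CCC2)=[O:9])c1>>Fc1cccc(/[C:2](=[C:3]2\CCC[C:6]2=[CH2:5])[OH:9])c1`

Read from left to right, both reactions drawn here are of one class: each is a [1,5] sigmatropic shift of hydrogen from a methyl group, cis to the carbonyl group, to the oxygen of an enone or enal, giving a dienol.

One swap separates the two structures: the group on C2 is isopropyl in the isopropyl member and 3-fluorophenyl in the 3-fluorophenyl member, and the rest of the drawing is identical. Each reactant is a ketone. C2 is the carbonyl carbon, O9 is its oxygen, and C2 is also bonded to the varied group and to C3. C3 belongs to a five-membered carbon ring and is double-bonded to its ring neighbour C6. C6 carries the methyl carbon C5, and H5 is one of the hydrogens on C5.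

Bond changes, the same for both members: H5-C5 breaks and H5-O9 forms. Along the chain, C5-C6 rises to a double bond, C6-C3 drops to a single bond, C3-C2 rises to a double bond, and C2-O9 drops to a single bond.

The varied group sits directly on C2, an atom of that chain, and is next to neither C5 nor H5. O9, the atom that takes up H5, is bonded to C2. The link between C2 and the varied group stays single as drawn. In the 3-fluorophenyl member, the fluorine sits further off, meta to the aryl carbon bonded to C2.

Each product is a dienol: a hydroxyl group on C2, with exocyclic double bonds at the neighbouring ring atoms C3 and C6.

Two barriers that lie 1.0 kcal/mol or less apart count as too close to call; both members' barriers are counted from the reactant at its lowest located minimum; the energies at both levels rest on the geometries optimised at B3LYP-D3(BJ)/def2-SVP; the barriers are given in electronic energy, in the gas phase.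

At B3LYP/def2-SVP the barrier is 29.5 kcal/mol for the isopropyl member and 27.8 kcal/mol for the 3-fluorophenyl member; the 3-fluorophenyl member's is the lower by 1.7 kcal/mol.

At B3LYP-D3(BJ)/def2-SVP one finds a barrier of 29.2 kcal/mol for the isopropyl member and of 28.1 kcal/mol for the 3-fluorophenyl member; the gap is 1.1 kcal/mol, and the lower barrier is the 3-fluorophenyl member's.

Set against B3LYP/def2-SVP, B3LYP-D3(BJ)/def2-SVP moves the isopropyl member's barrier by -0.3 kcal/mol and the 3-fluorophenyl member's by +0.3 kcal/mol: the gap (the 3-fluorophenyl member's barrier less the isopropyl member's) goes from -1.7 kcal/mol to -1.1 kcal/mol and so moves by 0.6 kcal/mol.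

Taking the counted pairs of the class together, 148 pairs of 120 reactions, the sizes of the moves have these medians: 0.3 kcal/mol for a barrier, 0.1 kcal/mol for a gap; for eight of ten gaps the move is 0.5 kcal/mol or less; of the 57 pairs whose gap is called at B3LYP/def2-SVP, the order at B3LYP-D3(BJ)/def2-SVP is the same in 47, the reverse in none and too close to call in 10; this pair is among those counted.

Should a further pair of this class come up, what the gap is at B3LYP/def2-SVP serves as the estimate at B3LYP-D3(BJ)/def2-SVP, and eight of ten stay within 0.5 kcal/mol of that; the barriers themselves move at least twice as far: 0.3 kcal/mol in the median against 0.1 kcal/mol; none of these numbers says how accurate either level is.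

Worked on this pair: a move of 0.6 kcal/mol, beyond the allowance of 0.5 kcal/mol; the order of the two holds, with the 3-fluorophenyl member the lower at B3LYP/def2-SVP as at B3LYP-D3(BJ)/def2-SVP.

How often such an estimate holds was counted on some computed cases of the class; for further cases it may hold less often.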